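`C=C/[CH:4]=[N+:6](/C)[CH2-:7].C/[CH:1]=[CH:9]\OC(F)(F)F`

The single change between the two reactions is the group on C9: a trifluoromethoxy group in one member, a trifluoromethyl group in the other. Nothing else in the two structures differs. The reaction of the trifluoromethoxy member is drawn as `C=C/[CH:4]=[N+:6](/C)[CH2-:7].C/[CH:1]=[CH:9]\OC(F)(F)F>>C=C[C@@H:4]1[N:6](C)[CH2:7][C@H:1](C)[C@@H:9]1OC(F)(F)F`. The alkene of the trifluoromethyl member is `C/[CH:1]=[CH:9]\C(F)(F)F`, and it meets the same partner, `C=C/[CH:4]=[N+:6](/C)[CH2-:7]`.

Reading the drawings, C4 carries a vinyl group, N6 a methyl group, and C7 is a methylene end. C1 carries a methyl group, and C9 carries the group that varies. Two bonds form, C4-C9 and C7-C1, and the double bond C9-C1 drops to a single bond, as does C4-N6. The atoms C4, N6, C7, C1 and C9 then make up a five-membered ring. The varied group thus sits directly on a reacting atom: C9 gains a bond, and C1, the alkene carbon next to it, gains the other.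

What does the exchange of the group do to the barrier? And what differs between the two transition states?

For the energies, unless something else is named, barriers are counted from the separated molecules and given in electronic energy, in the gas phase, at ωB97M-V/def2-TZVP//B3LYP-D3(BJ)/def2-SVP. The members are compared by their exo transition states, and the endo ones are left out. In the calculation, going from the trifluoromethoxy member to the trifluoromethyl member lowers the barrier in electronic energy above the separated molecules at ωB97M-V/def2-TZVP//B3LYP-D3(BJ)/def2-SVP in the gas phase by 3.2 kcal/mol, from 2.8 kcal/mol to -0.4 kcal/mol. For comparison, the barrier in electronic energy above the separated molecules at B3LYP-D3(BJ)/def2-SVP in the gas phase for the trifluoromethyl member, -4.4 kcal/mol, is lower than that for the trifluoromethoxy member, -0.7 kcal/mol.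

Now the transition states, for which charges are IAO charges and bond orders are Wiberg bond orders in the IAO basis, at B3LYP-D3(BJ)/def2-SVP. The transition state is early in both members. The bond to ask about now is C4-C9, the new bond on the carbon that holds the group. At the saddle point, the share of its change in bond order that C4-C9 has made at the transition state of the trifluoromethoxy member, 21%, is larger than that at the transition state of the trifluoromethyl member, 15%. Then comes C7-C1, the new bond at the neighbouring alkene carbon. C7-C1 has made 32% of its change in bond order at the transition state of the trifluoromethoxy member, and C7-C1 has made 27% of its change in bond order at the transition state of the trifluoromethyl member.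

Where does the step end? For the two products, the reaction energy in electronic energy between the separate, relaxed molecules of the two sides at ωB97M-V/def2-TZVP//B3LYP-D3(BJ)/def2-SVP in the gas phase for the trifluoromethoxy member, -67.8 kcal/mol, and that for the trifluoromethyl member, -66.9 kcal/mol, are about the same.

Turning to the charges, the two members are about the same in the charge on C4 and the charge on C7, all at the transition state. The alkene carbons remain. On C9, the atom that holds the group, the charge on C9 at the transition state of the trifluoromethoxy member, -0.03 e, is more positive than that at the transition state of the trifluoromethyl member, -0.28 e. On its neighbour C1, the charge on C1 at the transition state of the trifluoromethyl member, -0.11 e, is more positive than that at the transition state of the trifluoromethoxy member, -0.16 e.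

Which of these charges goes with the barrier in this pair?

In this pair the lower barrier in electronic energy above the separated molecules at ωB97M-V/def2-TZVP//B3LYP-D3(BJ)/def2-SVP in the gas phase goes with the less negative charge on C1 at the transition state.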